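Exam question: for the step `N#CC/[CH:5]=[CH:1]/[CH2:8][Si:2](F)(F)F>>N#CC[C@H:5]([CH:1]=[CH2:8])[Si:2](F)(F)F`, follow the path from the reactant end to the product end and state where the transition state lies, how high the barrier is and what the reaction energy comes to.

Answer. Start with the groups as drawn. In the reactant `N#CC/[CH:5]=[CH:1]/[CH2:8][Si:2](F)(F)F`, Si2 carries three fluorine atoms and is bonded to the methylene carbon C8. C8 is bonded to C1, and C1 is joined by a double bond to C5. C5 bears one hydrogen and a methylene group that carries the cyano group. In the product `[CH2:8]=[CH:1][C@@H:5](CC#N)[Si:2](F)(F)F`, Si2 is bonded to C5, and C1 and C8 make up a terminal vinyl group. With four different groups on it, C5 is a stereocentre in the product as drawn. C1 is bonded to C5 and to C8 in both structures, and it bears one hydrogen in both. The trifluorosilyl group thus stands at one end of the chain of C5, C1 and C8 in the reactant and at the other end in the product. The fluorine atoms and the cyano group stand on no changing bond. The drawn bonds give the list: Si2-C5 forms, Si2-C8 breaks, C1-C5 drops to a single bond and C8-C1 rises to a double bond.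

As drawn, from left to right, this step is a 1,3-silyl shift of an allylsilane.

What follows is electronic energy at B3LYP-D3(BJ)/def2-SVP in the gas phase, with each barrier counted from the minimum at the reactant end of the path, wherever nothing else is named. The bond orders are of Wiberg's kind, in the IAO basis.

The atoms to watch are Si2, C5 and C8, and the two bonds to ask about are Si2-C5 and Si2-C8. In the calculation, the point at 49% of the stretch of the path in which the bonds change has an electronic energy at B3LYP-D3(BJ)/def2-SVP in the gas phase of 46.5 kcal/mol above the minimum at the reactant end of the path, with 2.18 Å for Si2-C5 (bond order 0.33), 2.14 Å for Si2-C8 (0.38).

Where does the transition state lie in the stretch? The transition state is reached at 52% of the stretch of the path in which the bonds change.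

How high is it? On the energies of the path itself, the calculation finds a 46.7 kcal/mol barrier in electronic energy above the minimum at the reactant end of the path at B3LYP-D3(BJ)/def2-SVP in the gas phase. Beside it stands a 47.2 kcal/mol barrier in electronic energy above the minimum at the reactant end of the path at ωB97M-V/def2-TZVP//B3LYP-D3(BJ)/def2-SVP in the gas phase.

How far along are the two bonds in their change at that point? The two forming and breaking bonds have made 51% of their change in bond order at the transition state, on average: by that measure (under 40% early, over 60% late) it is central; where it lies on the way, in per cent of the stretch, is another measure. The path has a single stage.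

Back then to Si2, C5 and C8 once more. On the computed path, the point at 97% of the stretch of the path in which the bonds change has an electronic energy at B3LYP-D3(BJ)/def2-SVP in the gas phase of 24.8 kcal/mol above the minimum at the reactant end of the path, with 1.89 Å for Si2-C5 (bond order 0.76), 2.70 Å for Si2-C8 (0.07).

At 97% of that stretch the path is not yet at its end: the energy there lies 21.5 kcal/mol above the minimum at the product end of the path. For the whole step, the calculation gives a reaction energy that comes to 3.3 kcal/mol in electronic energy between the minima at the two ends of the path at B3LYP-D3(BJ)/def2-SVP in the gas phase.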